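Where between reactants and product does the saddle point of this step lie? Nothing can be said on that before the structures are on the table, so they come first. The step as drawn is `F[C:5]F.C[C:3](C)=[CH:2]C=O>>C[C:3]1(C)[C:5](F)(F)[C@H:2]1C=O`. The step drawn here, read from left to right, is an addition of a singlet carbene to an alkene (cyclopropanation). Partner A is `F[C:5]F`, which bears C5, and partner B is `C[C:3](C)=[CH:2]C=O`, which bears C2 and C3.

Read the drawing atom by atom. C5 bears two fluorine atoms and nothing else. C3 bears two methyl groups. C2 bears one hydrogen and the aldehyde group. The two ends of the double bond thus carry different groups. On the right-hand side, C5 is bonded to both C3 and C2, so a three-membered ring of carbon atoms closes. Two bonds form, C5-C3 and C5-C2, and C3-C2 drops to a single bond. No bond breaks.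

What needs asking next? Do the two new bonds have the same length at the saddle point, given those different ends? Which partner gives electrons? What does it cost to bend each partner into shape? And how high is the climb? Each of these needs its own answer, in turn.

The calculation locates a saddle point with a single imaginary frequency of 331i cm-1. The optimised structure there has 2.04 Å for C5-C3 and 2.52 Å for C5-C2 at the transition state. At the other end of the path stand C5-C3 at 1.47 Å at the product end of the path and C5-C2 at 1.51 Å.

A length is one gauge of a bond; its order is a second. The charges are IAO charges and the bond orders are of Wiberg's kind, in the IAO basis, at B3LYP-D3(BJ)/def2-SVP. In those terms the saddle point has a C5-C3 bond order of 0.37 at the transition state, a C5-C2 bond order of 0.28 and a C3-C2 bond order of 1.41. Set against the whole path, C5-C3 has made 38% of its change in bond order, and C5-C2 has made 29% of its change in bond order. On average the two forming bonds stand at 34% of their change in bond order. Back to the place of the saddle point on the path: the saddle point is early.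

Which partner gives electrons? The frontier orbitals offer two pairings, each with its own gap: the gap from the HOMO of partner A to the LUMO of partner B at B3LYP-D3(BJ)/def2-SVP, 6.5 eV, is larger than the gap from the HOMO of partner B to the LUMO of partner A at B3LYP-D3(BJ)/def2-SVP, 4.4 eV. The direct test is the charge each partner carries: partner B has given up 0.04 e of charge at the transition state, and partner A has taken up 0.04 e of charge at the transition state.

What does the bending cost? Energies enter at this point. Unless the sentence names something else, read every energy as free energy (harmonic, 1 M) at ωB97M-V/def2-TZVP on geometries from B3LYP-D3(BJ)/def2-SVP in the gas phase and every barrier as measured from the complex of the two partners. For the two partners in their saddle-point shapes, the electronic distortion energy of partner B at B3LYP-D3(BJ)/def2-SVP in the gas phase, 6.1 kcal/mol, is larger than that of partner A, 0.4 kcal/mol. Opposite these costs stands an electronic interaction energy of -4.9 kcal/mol between the two distorted partners at the transition state at B3LYP-D3(BJ)/def2-SVP in the gas phase.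

How high, then, is the climb? The calculation gives a 15.3 kcal/mol barrier in free energy (harmonic, 1 M) above the complex of the two partners at ωB97M-V/def2-TZVP//B3LYP-D3(BJ)/def2-SVP in the gas phase. The path has a single stage. Where does the step end? The computed path closes with a reaction energy of -36.2 kcal/mol in free energy (harmonic, 1 M) between the minima at the two ends of the path at ωB97M-V/def2-TZVP//B3LYP-D3(BJ)/def2-SVP in the gas phase.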